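Which bonds have to be made here, which have to give way, and between which labelled atoms? You can read that off the reaction as drawn: `COC(=O)[N-:7]/[N+:9](C)=[N:3]/C.COC[C:6]#[CH:5]>>COC[C:6]1=[CH:5][N:7](C(=O)OC)[N:9](C)[N:3]1C`. The step drawn here, read from left to right, is a 1,3-dipolar cycloaddition of an azimine to an alkyne.

Two bonds form: N3-C6 and N7-C5. Nothing is broken outright, so look at the bonds that lose order instead. N3-N9 drops to a single bond. C6-C5 goes from a triple bond to a double bond.

What is the azimine made of? Look at `C/[N:3]=[N+:9](\C)[N-:7]C(=O)OC`: it has a chain of three nitrogens, N7, N9 and N3. N7 carries the formal negative charge and a methoxycarbonyl group. N9, in the middle, carries the formal positive charge and a methyl group. N3, at the other end of the chain, carries a methyl group and is doubly bonded to N9.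

And the alkyne? In `[CH:5]#[C:6]COC`, C5 is the terminal carbon and bears one hydrogen, while C6 bears a methoxymethyl group.

So which atom meets which? N3, with its methyl group, bonds to C6, the carbon with the methoxymethyl group. N7, with its methoxycarbonyl group, bonds to C5, the carbon with the hydrogen.

What do you get? You get `COC[C:6]1=[CH:5][N:7](C(=O)OC)[N:9](C)[N:3]1C`, a neutral ring of five atoms, with three nitrogens in a row and two carbons, closed by the two new bonds. C5 and C6 now share the one double bond of the ring, and the formal charges on N7 and N9 are gone.

The geometries come from B3LYP-D3(BJ)/def2-SVP; the barriers, electronic energies in the gas phase, count from the separated molecules. -0.9 kcal/mol: by so much this step's barrier moves from M06-2X/def2-TZVP, 11.8 kcal/mol, to ωB97M-V/def2-TZVP, 10.9 kcal/mol. Its class, 255 steps computed alike, has a median of -0.9 kcal/mol for that change, with eight of ten from -1.7 kcal/mol to -0.2 kcal/mol: this step lies inside that span. In eight of ten or more of these steps the class's median, added to the barrier at M06-2X/def2-TZVP, gave the barrier at ωB97M-V/def2-TZVP to within 0.8 kcal/mol: on a next step of the class computed alike allow for that much. Tried on this step: 10.9 kcal/mol expected, 10.9 kcal/mol found at ωB97M-V/def2-TZVP: off by 0.0 kcal/mol, inside the allowance.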